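Let us start with what the board shows: `C[C:5]1=[CH:3][CH:4]=[CH:7]C1.FC(F)[CH:1]=[O:6]>>C[C@:5]12C[C@H:7]([CH:4]=[CH:3]1)[O:6][C@H:1]2C(F)F`. The diene `C[C:5]1=[CH:3][CH:4]=[CH:7]C1` meets the aldehyde `[O:6]=[CH:1]C(F)F`, whose carbonyl carbon C1 carries a difluoromethyl group. Two bonds form, C5-C1 and C7-O6, and C5 and C7 are the two ends of the diene. C5 carries a methyl group here. In the other member, the diene `CO[C:5]1=[CH:3][CH:4]=[CH:7]C1` has a methoxy group on that same carbon. The one change therefore sits on an atom that gains a bond, and the new bond C5-C1 joins two carbons that each carry a group.

What should the swap do? The forecaster reasoned that methoxy would be the stronger donor of the two. It expected that group to raise the diene's occupied frontier level and narrow the gap to the empty carbonyl level. The forecaster thought that the oxygen would sit on the less helpful terminus, since the carbonyl carbon would attach to the very carbon bearing it. Part of the advantage should be lost there. The forecaster judged that the overall push would outweigh this loss. The forecaster concluded that the methoxy member would have the lower barrier, and it guessed a definite figure for the gap.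

Now for the energies: energies are given in electronic energy at ωB97M-V/def2-TZVP//B3LYP-D3(BJ)/def2-SVP in the gas phase and a barrier is counted from the separated molecules, unless something else is named. The blind forecast that the methoxy member would have the lower barrier does not hold: the barrier in electronic energy above the separated molecules at ωB97M-V/def2-TZVP//B3LYP-D3(BJ)/def2-SVP in the gas phase for the methyl member, 16.2 kcal/mol, is lower than that for the methoxy member, 18.2 kcal/mol. On the size of the gap, the blind forecast of 2.0 kcal/mol for the gap by which the methoxy member would lie below the other, both barriers taken in electronic energy above the separated molecules at ωB97M-V/def2-TZVP//B3LYP-D3(BJ)/def2-SVP in the gas phase, came out 4.0 kcal/mol too large. Across the pair, the barrier in electronic energy above the separated molecules at ωB97M-V/def2-TZVP//B3LYP-D3(BJ)/def2-SVP in the gas phase of the methoxy member lies 2.0 kcal/mol above that of the methyl member.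

We draw both transition states as exo, with the reacting atoms in a ring of six atoms. Before we read them, by bond order is meant the Wiberg bond order in the IAO basis, by charge the IAO charge, at B3LYP-D3(BJ)/def2-SVP. We start where the group sits, with the new bond C5-C1, and we take the charge on C7 at the other end of the diene along with it: the two members are about the same in the share of its change in bond order that C5-C1 has made and the charge on C7, all at the transition state. Then we move along to the other new bond, where the share of its change in bond order that C7-O6 has made at the transition state of the methoxy member, 42%, is larger than that at the transition state of the methyl member, 36%. Back at the carbon that carries the group, the charge on C5 at the transition state of the methyl member, 0.02 e, is more negative than that at the transition state of the methoxy member, 0.19 e. On the aldehyde side, the methyl member shows C1 with a charge of 0.10 e at the transition state of the methyl member and O6 with a charge of -0.47 e. The methoxy member shows C1 with a charge of 0.08 e at the transition state of the methoxy member and O6 with a charge of -0.45 e. Along the path, the transition state is central in both members. At the end of the step, the reaction energy in electronic energy between the separate, relaxed molecules of the two sides at ωB97M-V/def2-TZVP//B3LYP-D3(BJ)/def2-SVP in the gas phase for the methyl member, -18.1 kcal/mol, is lower than that for the methoxy member, -13.8 kcal/mol. To finish, the barrier in electronic energy above the separated molecules at B3LYP-D3(BJ)/def2-SVP in the gas phase for the methoxy member, 13.3 kcal/mol, is higher than that for the methyl member, 10.3 kcal/mol.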